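Bonds to track in `CC(C)=[C:2]1[O:4][C:6](=O)[C@H:8]1C(=O)C(F)(F)F>>CC(C)=[C:2]=[O:4].O=C(C(F)(F)F)[CH:8]=[C:6]=O`: C8-C2 and C6-O4 break, and no bond forms between atoms that start out apart. The step drawn here, read from left to right, is a [2+2] cycloreversion of a 4-alkylidene beta-lactone to two ketenes. The reactant's ring has four atoms, C2, O4, C6 and C8 in that order, with C8 bonded back to C2. Outside the ring, C2 carries a double bond to a carbon bearing two methyl groups. C6 is the lactone carbonyl carbon, so O4 is the ring oxygen between it and the alkylidene carbon C2. C8 is the stereocentre, with one hydrogen and a carbonyl group that bears a trifluoromethyl group. One fragment takes C2 and O4: O4-C2 rises to a double bond, and C2 becomes the central carbon of the ketene `CC(C)=C=O`. The other takes C6 and C8: C8-C6 rises to a double bond, and C6 becomes the central carbon of the ketene `O=[C:6]=[CH:8]C(=O)C(F)(F)F`, with C8 as its end carrying the hydrogen and the acyl group. A barrier is counted from the reactant at its lowest located minimum; the geometries are those optimised in the gas phase, and a solvent model enters by single-point energies on them; every barrier here is an electronic energy at B3LYP-D3(BJ)/def2-SVP. For this step a barrier of 50.6 kcal/mol in the gas phase stands beside one of 51.2 kcal/mol in a conductor-like polarizable continuum model of toluene; the shift with the change of medium is +0.6 kcal/mol. Among the steps counted for the class, 55 in all, a median shift of -2.5 kcal/mol is found, and a span of -3.6 kcal/mol to -1.5 kcal/mol for eight of ten; this step is one of the counted; it lies above that span. As for a further step of this class, the estimate of the barrier in the conductor-like model of toluene is the value in the gas phase less 2.5 kcal/mol; that estimate has a margin of 1.1 kcal/mol (so far does the span reach from its median); such a margin leaves the continuum model's own error aside. Carried out on this step, the rule gives 50.6 kcal/mol less 2.5 kcal/mol, that is 48.1 kcal/mol, beside 51.2 kcal/mol computed in the conductor-like model of toluene, a distance of 3.1 kcal/mol, outside the margin; had nothing been taken off, only 0.6 kcal/mol would lie between the two: this step is served better without the rule.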